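`O=[CH:9][O:3][CH:6](O)O`

On one side of O3 sits a formyl group, on the other a carbon with two hydroxyl groups and a hydrogen: `O=[CH:9][O:3][CH:6](O)O>>O[C:6](O)=[O:3].O=[CH2:9]`. The steps of one class all share one pattern of changing bonds between the same elements; in this step a carbon-hydrogen bond forms, a carbon-hydrogen bond breaks, a carbon-oxygen bond breaks and a carbon-oxygen single bond becomes a double bond; the members are steps that start from one molecule, taken from two public data sets and computed anew. In the steps of one class the same bonds change and the same ones share an atom; the members have at most 9 non-hydrogen atoms.

The reactant is a formate ester in which O3 links the formyl carbon C9 to C6. C9 carries a double-bonded oxygen and its own hydrogen. C6 carries two hydroxyl groups and H6, the hydrogen that changes partners. As drawn, the molecule has no ring and no charged atom, and no outside reagent appears in the reaction. C6-H6 breaks and C9-H6 forms in the same step. C9-O3 breaks as well, parting the ester link and splitting one molecule into two. C6-O3 rises to a double bond. At the transition state the reacting atoms C9, O3, C6 and H6 form a ring of four atoms. One product is carbonic acid, `[O:3]=[C:6](O)O`, in which C6 now bears O3 as a carbonyl oxygen. The other is formaldehyde, `[CH2:9]=O`, in which C9 now bears the former H6 as a second hydrogen.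

Geometries from B3LYP-D3(BJ)/def2-SVP; on them electronic energies in the gas phase, barriers from the minimum at the reactant end of the path. This step's barrier reads 57.0 kcal/mol at B3LYP-D3(BJ)/def2-SVP and 58.5 kcal/mol at ωB97M-V/def2-TZVP, a move by +1.5 kcal/mol. Among the 64 steps of its class computed alike the median move is +2.5 kcal/mol; between +1.3 kcal/mol and +4.9 kcal/mol lie eight of ten: this step lies inside that span. What to allow for on a next step of this class computed alike: 2.4 kcal/mol around the barrier at B3LYP-D3(BJ)/def2-SVP with the class's median added, as in eight of ten or more of these steps. Taken as it is, this step's barrier at B3LYP-D3(BJ)/def2-SVP misses the one at ωB97M-V/def2-TZVP by 1.5 kcal/mol; adding the median gives 59.5 kcal/mol and leaves 1.0 kcal/mol: within the allowance. This step belongs to the 64 steps counted.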